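A: Start with the groups as drawn. In `[CH3:4][O:1][CH2:5][C:6]#[CH:2]` the oxygen O1 carries a methyl carbon, C4, on one side and a methylene carbon, C5, on the other. C5 is joined to the alkyne carbon C6, and C6 is triple-bonded to the terminal carbon C2, which bears one hydrogen.

B: Which bonds can change, with those groups in place?

A: Two paths are on the table. Path 1 keeps the atoms in one molecule and moves the oxygen along the three-carbon chain: `C[O:1][CH2:5][C:6]#[CH:2]>>C[O:1][CH:2]=[C:6]=[CH2:5]`. O1-C2 forms and O1-C5 breaks. C6-C2 drops to a double bond and C5-C6 rises to a double bond. The product is `C=C=COC`. At the transition state the reacting atoms form a ring of four atoms.

B: And the methyl group? Path 1 leaves it alone.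

A: Path 2 brings it in: `[CH3:4][O:1][CH2:5][C:6]#[CH:2]>>[O:1]=[CH2:4].[CH2:2]=[C:6]=[CH2:5]`. C2-H4 forms, while C4-H4 and O1-C5 break. C4-O1 rises to a double bond, and the chain changes as on path 1, with C5-C6 rising to a double bond and C6-C2 dropping to one. The products are `C=O` and `C=C=C`. Here the reacting atoms form a ring of six atoms at the transition state.

B: So path 1 forms one bond and breaks one, and path 2 forms one and breaks two. What would one expect from the structures alone, with no number in hand?

A: The forecaster reasoned that the four-atom arrangement of path 1 would be unfavourable, both geometrically and electronically. It thought that the alkyne carbons would be poorly disposed to accept a bridging oxygen. For path 2 the forecaster pictured six electrons moving around the six-atom ring in a thermally allowed way. It argued that the triple bond would be a good acceptor for the hydrogen and that the new carbonyl would be strong. The forecaster expected that path 2 would have the lower barrier, and it put a figure on the gap between the two. The level is ωB97M-V/def2-TZVP//B3LYP-D3(BJ)/def2-SVP in the gas phase and the energies are given in electronic energy, unless something else is named; a barrier is counted from the minimum at the reactant end of the path. On the two barriers, the blind forecast that path 2 would have the lower barrier holds: the barrier in electronic energy above the minimum at the reactant end of the path at ωB97M-V/def2-TZVP//B3LYP-D3(BJ)/def2-SVP in the gas phase on path 2, 50.1 kcal/mol, is lower than that on path 1, 67.4 kcal/mol. The blind forecast of 15.0 kcal/mol for the gap by which path 2 would lie below the other, both barriers taken in electronic energy above the minimum at the reactant end of the path at ωB97M-V/def2-TZVP//B3LYP-D3(BJ)/def2-SVP in the gas phase, came out 2.3 kcal/mol too small.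

B: Where does that leave the two paths?

A: Path 2 is favoured over path 1, of the paths computed. In the calculation, the barrier in electronic energy above the minimum at the reactant end of the path at ωB97M-V/def2-TZVP//B3LYP-D3(BJ)/def2-SVP in the gas phase of path 2 lies 17.3 kcal/mol below that of path 1.

B: Now the transition states. How far have the bonds of path 1 gone there?

A: Bond orders are Wiberg bond orders in the IAO basis, at B3LYP-D3(BJ)/def2-SVP. O1-C2 has covered 58% of the way to its product bond order at the transition state of path 1, and O1-C5 has covered 38% of the way to its product bond order. On average the two forming and breaking bonds stand at 48% of their change in bond order.

B: The same question for the six-atom ring, bond by bond.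

A: C2-H4 has covered 49% of the way to its product bond order at the transition state of path 2, C4-H4 has covered 50% of the way to its product bond order, and O1-C5 has covered 47% of the way to its product bond order. At the transition state of path 2, C2-H4, C4-H4 and O1-C5 are about equally far along. On average the three forming and breaking bonds stand at 49% of their change in bond order at the transition state of path 2.

B: Where do the two saddle points stand along their paths?

A: The transition state is central in both paths.

B: And how evenly do the bonds move within each one?

A: The synchronicity at the transition state of path 2, 0.98, is larger than that at the transition state of path 1, 0.79.

B: What about the two ends of each path, reactant against products?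

A: The reaction energy in electronic energy between the minima at the two ends of the path at ωB97M-V/def2-TZVP//B3LYP-D3(BJ)/def2-SVP in the gas phase on path 2, 2.8 kcal/mol, is higher than that on path 1, -5.1 kcal/mol.

B: Last question: what do the barriers look like with the method used for the geometries?

A: Path 1 has a barrier on path 1 of 67.4 kcal/mol in electronic energy above the minimum at the reactant end of the path at B3LYP-D3(BJ)/def2-SVP in the gas phase. Path 2 has a barrier on path 2 of 43.3 kcal/mol in electronic energy above the minimum at the reactant end of the path at B3LYP-D3(BJ)/def2-SVP in the gas phase.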